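Notes to self, reading the drawing: `C[Si](C)(C)C[C-:2]([CH:8]=[CH2:7])[N+:6](C)=[CH2:4]>>C[Si](C)(C)C[C:2]1=[CH:8][CH2:7][CH2:4][N:6]1C`. C2 carries the formal negative charge and three groups: a trimethylsilylmethyl group, the vinyl group built from C8 and C7, and N6. N6 carries the formal positive charge, a methyl group and a double bond to the methylene carbon C4. The step drawn here, read from left to right, is a 1,5-electrocyclisation of a C-vinyl azomethine ylide.

The reactant is an open-chain molecule, neutral overall, with its two opposite formal charges on neighbouring atoms. The reacting stretch runs C7, C8, C2, N6, C4, and both of its ends are methylene carbons. On the product side the one new bond is C4-C7, a single bond between those two ends. No bond breaks as drawn. N6-C4 drops to a single bond, C8-C7 drops to a single bond, and C2-C8 rises to a double bond. The product is a five-membered ring with one nitrogen atom and one carbon-carbon double bond, and it carries no formal charges. In it N6 bears the methyl group, and C2, the double-bond carbon next to nitrogen, bears the trimethylsilylmethyl group. C8 is the other double-bond carbon and has one hydrogen.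

The comparison is of electronic energies in the gas phase; a reaction energy is the difference between the reactant and the product, each at its lowest located minimum; only the level of the energy changes: the geometries are those of B3LYP-D3(BJ)/def2-SVP. From B3LYP-D3(BJ)/def2-SVP to ωB97M-V/def2-TZVP this step's reaction energy goes from -39.1 kcal/mol to -47.0 kcal/mol, a shift of -7.9 kcal/mol. Within the class, over 124 counted steps, shifts run from -8.1 kcal/mol to -3.9 kcal/mol in eight cases of ten, with a median of -6.4 kcal/mol; this step, one of those counted, lies inside that span. As to a further step of the class, the reaction energy at ωB97M-V/def2-TZVP is estimated as the one at B3LYP-D3(BJ)/def2-SVP less 6.4 kcal/mol, with a margin of 2.5 kcal/mol (how far the span above reaches from its median); the margin tells how well the one level can stand in for the other in this class, not how accurate either is. On this step: -39.1 kcal/mol less 6.4 kcal/mol gives -45.5 kcal/mol, against -47.0 kcal/mol at ωB97M-V/def2-TZVP; 1.5 kcal/mol apart, inside the margin.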